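`COC(=O)[C:1](C#N)=[N+:9]=[N-:7].NC(=O)[CH:6]=[CH2:3]`

What must be known before anything is said of this reaction? The bonds. C1-C3 forms and N7-C6 forms; these are the two new bonds, and nothing drawn as a bond is broken outright. The whole change is `COC(=O)[C:1](C#N)=[N+:9]=[N-:7].NC(=O)[CH:6]=[CH2:3]>>COC(=O)[C@@:1]1(C#N)[N:9]=[N:7][C@H:6](C(N)=O)[CH2:3]1`.

The first reactant is `COC(=O)[C:1](C#N)=[N+:9]=[N-:7]`. In it C1 carries a methyl ester group and a cyano group and is drawn with a double bond to N9, which bears a formal positive charge. N9 is drawn with a double bond to the terminal N7, which bears the formal negative charge. The second reactant is `NC(=O)[CH:6]=[CH2:3]`. Here C3 is the methylene end of the alkene, and C6 carries the primary amide group.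

The product is `COC(=O)[C@@:1]1(C#N)[N:9]=[N:7][C@H:6](C(N)=O)[CH2:3]1`. Its ring runs from C1 to N9, N7, C6 and C3 and back to C1, so it is a ring of five atoms as drawn. C1-N9 drops to a single bond. C3-C6 drops to a single bond. The three-atom unit of one molecule thus closes onto the two alkene carbons of the other, and in the calculation the reacting atoms form a ring of five atoms at the transition state.

The drawings stop there, and the questions begin. Where on the path does the transition state lie? How long are the two new bonds at that place, and what are their bond orders? Is the change spread over one stage or several? How high is the barrier, and what does a second level of theory make of it?

Two conventions have to be fixed, or the numbers mean nothing. On the bonds, bond orders are Wiberg bond orders in the IAO basis and charges are IAO charges. On the energies, energies are given in electronic energy at B3LYP-D3(BJ)/def2-SVP in the gas phase, unless something else is named, and a barrier is counted from the complex of the two partners.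

Start at the top of the path, and look at the two gaps across which the ring has to close. The computed path shows that at 42% of the stretch of the path in which the bonds change the electronic energy at B3LYP-D3(BJ)/def2-SVP in the gas phase is 23.3 kcal/mol above the complex of the two partners, with C1-C3 at 2.16 Å (bond order 0.39), N7-C6 at 2.19 Å (0.34). That is the saddle point itself. As for its character, judged by how far the bond changes have come, the transition state is early.

A sceptic then asks whether a second episode of bond change is hidden beyond the top. The answer from the path is that along the path the bonds change in one stage.

What remains to be seen on the product side? Look again at the same two distances, now in a ring that is closing. In the calculation, at 75% of the stretch of the path in which the bonds change the electronic energy at B3LYP-D3(BJ)/def2-SVP in the gas phase is 8.1 kcal/mol above the complex of the two partners, with C1-C3 at 1.75 Å (bond order 0.83), N7-C6 at 1.88 Å (0.71).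

Last, the height, and how it depends on the method. The path's own top corresponds to a 23.3 kcal/mol barrier in electronic energy above the complex of the two partners at B3LYP-D3(BJ)/def2-SVP in the gas phase. On the same geometries, the second method yields a 25.5 kcal/mol barrier in electronic energy above the complex of the two partners at ωB97M-V/def2-TZVP//B3LYP-D3(BJ)/def2-SVP in the gas phase.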